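`N#Cc1cccc([C@:5]2(C(F)(F)F)[CH2:4][C:8](=O)[O:1]2)c1`

On C5 of the beta-lactone `N#Cc1cccc([C@]2(C(F)(F)F)CC(=O)O2)c1` sit a trifluoromethyl group and a phenyl ring with a cyano group meta to the point of attachment, and the reaction as drawn is `N#Cc1cccc([C@:5]2(C(F)(F)F)[CH2:4][C:8](=O)[O:1]2)c1>>N#Cc1cccc([C:5](C(F)(F)F)=[O:1])c1.O=[C:8]=[CH2:4]`. As drawn, from left to right, this step is a [2+2] cycloreversion of a beta-lactone to a ketene and a carbonyl compound. The drawn lactone has a four-membered ring. Going round that ring, the atoms are O1, C5, C4 and C8. C5 has four different neighbours: O1, C4, the carbon of the trifluoromethyl group and a carbon of the phenyl ring. The drawing marks C5 as a stereocentre. C4 is a methylene group, with two hydrogens and no other substituent. C8 is the carbonyl carbon of the lactone, bound to O1, to C4 and to an oxygen outside the ring. O1 carries no substituent and is bound to C5 and C8 alone. All the substituents other than the hydrogens of C4 and the carbonyl oxygen of C8 therefore stand on one ring atom, C5, and the side of the ring that holds C4 and C8 bears none.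

Each of the four ring bonds changes in this step. Two bonds break, C4-C5 and O1-C8, and these two lie opposite each other in the ring. The ring therefore comes apart into two fragments, one holding C5 and O1, the other holding C4 and C8. In the first fragment, C5-O1 rises to a double bond. This gives the carbonyl compound `N#Cc1cccc([C:5](=[O:1])C(F)(F)F)c1`, in which C5 keeps the trifluoromethyl group and the cyano-substituted phenyl ring. C5 has three neighbours in this product, and the product has no stereocentre. In the second fragment, C4-C8 rises to a double bond. This gives ketene, `[CH2:4]=[C:8]=O`, in which C8 keeps its carbonyl oxygen and so carries two double bonds, while C4 keeps its two hydrogens. The cyano group and the trifluoromethyl group take part in no bond change on the drawn structures. One lactone thus gives two separate molecules.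

Counted from the minimum at the reactant end of the path, the energies are electronic, at B3LYP-D3(BJ)/def2-SVP in the gas phase; how far a bond has come is measured by the share made of its change in Wiberg bond order from end to end of the path. The step has a barrier of 52.9 kcal/mol and a reaction energy of +25.4 kcal/mol. The saddle point has C4-C5 at 2.12 Å (bond order 0.40) and O1-C8 at 1.91 Å (bond order 0.34). There the two breaking bonds have come 63% of their way on the mean; in its class, 164 steps computed alike, the median is 62% and eight of ten lie between 55% and 67%: this step lies inside that span. These steps split at their median reaction energy, +25.2 kcal/mol: the less uphill half has its saddle points at a median of 57%, the other half at 65%: in this class the bonds have come less far at the saddle points of the less uphill steps; this step is of the more uphill half. Three classes computed alike, in the order of their median reaction energies, each with that median and with the median of how far the bonds have come at its saddle points: 74 steps of the kind an oxidation of a sulfide or thiophene at sulfur by a peracid: -41.7 kcal/mol, 26%; 397 steps of the kind a 1,3-dipolar cycloaddition of a nitrone to an alkene: -20.2 kcal/mol, 39%; this step's own class, 164 steps: +25.2 kcal/mol, 62%. On a next step of this step's class allow for 7 points to either side of the class's median: eight of ten or more of its steps lie within that; less far the less uphill that next step is. At the more reliable ωB97M-V/def2-TZVP the median reaction energy for the oxidation of a sulfide or thiophene at sulfur by a peracid would be about -52 kcal/mol in place of -41.7 kcal/mol.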